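What can one drawing alone tell a reader? Here it is: `C[C@]1([C@@H]2[C@](CC[C@H]([C:3](=[CH2:2])C(NCc3ccc(O)c(OC)c3)=O)C2)(CCC1)C)O.C[N:9]([CH2:5])C>>Oc1ccc(CNC(=O)[C:3]([C@H]2CC[C@@]3(CCC[C@@]([C@H]3C2)(O)C)C)[CH2:2][CH2:5][N:9](C)C)cc1OC`. The forecaster reasoned that the radical carbon C5 would attack the unsubstituted terminal carbon C2 and leave the unpaired electron on C3. It reasoned that the new radical on C3 would be tertiary and stabilised by the amide carbonyl group.

What would ease the attack? The forecaster argued that the nitrogen lone pair would make the radical strongly nucleophilic, while the alkene should be electron-poor. The amide was thought to be a weaker acceptor than an ester or a ketone. Attack at the terminal methylene group should avoid direct contact with the decalin ring.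

What would that mean for the transition state? The forecaster reasoned that the polar match should lower the barrier, and that trading a pi bond for a sigma bond should make the step clearly exothermic. The forecaster inferred an early transition state with a long forming bond. It reasoned that stiffening soft modes would cost entropy and add to the free energy barrier.

What does the calculation have to say? The drawing shows an attack of a carbon radical at the methylene carbon of an alkene that bears a carbonyl group. The neural network potential OrbMol v2 provided both energies and geometries. Barriers count from the two partners' complex, as gas-phase free energy (298 K, 1 atm, low modes after Grimme).

The question to settle now is the distance between the two carbons that bond. The optimised structure shows C2-C5 at 2.31 Å at the transition state. The forecast of 2.37 Å for C2-C5 is 0.06 Å longer than the calculated value. The finished bond shows C2-C5 measuring 1.56 Å at the product end of the path.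

What of the alkene? As drawn, C2-C3 turns into a single bond. The computed structures carry a C2-C3 distance of 1.33 Å at the path's start, a C2-C3 distance of 1.36 Å in the transition state and a C2-C3 distance of 1.48 Å at the product end of the path.

The radical carbon C5 is bonded to N9, and a sceptic has to ask about that bond too. Here the computation finds N9-C5 of length 1.37 Å at the reactant end, an N9-C5 distance of 1.36 Å at the saddle and an N9-C5 distance of 1.45 Å at the end of the path.

Does the step release energy? The answer is a reaction energy of -13.8 kcal/mol from the first minimum to the last.

How high is the climb? This step has a 5.8 kcal/mol barrier. The blind forecast of 7.0 kcal/mol for the barrier lies 1.2 kcal/mol over the calculated value. A single conformer and arrangement of the partners was followed, and a lower one may exist. The potential imitates ωB97M-V in def2-TZVPD.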